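`COC(=O)[c:5]1[n:8][cH:10][cH:3][n:7][n:6]1.C[C:9](CO)=[CH2:4]`

The ester group sits on C5, which stands in the ring between N6 and N8, while C3 carries a hydrogen and stands between N7 and C10. The azine `COC(=O)c1nccnn1` is a six-membered ring with three nitrogen atoms. In the alkene `[CH2:4]=[C:9](C)CO`, C9 carries a methyl group and a hydroxymethyl group, and C4 is a methylene end. The reaction as drawn is `COC(=O)[c:5]1[n:8][cH:10][cH:3][n:7][n:6]1.C[C:9](CO)=[CH2:4]>>COC(=O)[C@@:5]12[N:8]=[CH:10][C@@H:3]([N:7]=[N:6]1)[C@@:9](C)(CO)[CH2:4]2`. As drawn, from left to right, this step is a Diels-Alder reaction of an azine with an alkene.

Two bonds form, C5-C4 and C3-C9. C5 and C3 are separated in the ring by N6 and N7 on one side and by N8 and C10 on the other, so the two alkene carbons become a bridge between them. In the product as drawn, C5 holds the ester group and is bonded to N6, N8 and C4, while C3 keeps its hydrogen and is bonded to N7, C10 and C9. C9 still carries the methyl and hydroxymethyl groups. N6-N7 rises to a double bond, N8-C10 rises to a double bond, and C4-C9 drops to a single bond.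

For the path itself, unless something else is named, an energy here is an electronic energy at B3LYP-D3(BJ)/def2-SVP in the gas phase, and a barrier is counted from the complex of the two partners. In the same way, the bond orders are of Wiberg's kind, in the IAO basis. The path runs in one stage. The two distances to watch are C5-C4 and C3-C9. At 4% of the stretch of the path in which the bonds change the electronic energy at B3LYP-D3(BJ)/def2-SVP in the gas phase is 8.0 kcal/mol above the complex of the two partners, with C5-C4 at 2.57 Å (bond order 0.07), C3-C9 at 2.69 Å (0.05).

How high is the barrier to joining C5 to C4 and C3 to C9? The climb comes out as a barrier of 20.1 kcal/mol in electronic energy above the complex of the two partners at B3LYP-D3(BJ)/def2-SVP in the gas phase, next to a barrier of 22.2 kcal/mol in electronic energy above the complex of the two partners at ωB97M-V/def2-TZVP//B3LYP-D3(BJ)/def2-SVP in the gas phase.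

Where along the path does the transition state for these two bonds lie? The transition state comes at 54% of the stretch of the path in which the bonds change.

How far have C5-C4 and C3-C9 changed in bond order there? The two forming bonds have made 43% of their change in bond order at the transition state, on average: by that measure (under 40% early, over 60% late) it is central; where it lies on the way, in per cent of the stretch, is another measure.

C5, C4, C3 and C9 are the atoms to read once more, now on the far side of the transition state. At 74% of the stretch of the path in which the bonds change the electronic energy at B3LYP-D3(BJ)/def2-SVP in the gas phase is 13.8 kcal/mol above the complex of the two partners, with C5-C4 at 1.88 Å (bond order 0.69), C3-C9 at 1.96 Å (0.63). The point at 74% of that stretch is not the path's end: its energy stands 21.0 kcal/mol above the minimum at the product end of the path. The calculation gives a reaction energy in electronic energy between the minima at the two ends of the path at B3LYP-D3(BJ)/def2-SVP in the gas phase that comes to -7.2 kcal/mol. For steps of this kind the more reliable ωB97M-V/def2-TZVP puts the reaction energy about 6 kcal/mol lower than B3LYP-D3(BJ)/def2-SVP does, which would make it about -13 kcal/mol for this step.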